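In the reactant `C=[C:2]([N:4]=[C:9](C)C)[OH:7]`, C2 carries three things: a terminal methylene group through a double bond, the hydroxyl oxygen O7, and the nitrogen N4. N4 is in turn doubly bonded to C9, and C9 bears two methyl groups. O7 keeps its hydrogen on both sides of the arrow, so the whole hydroxyl group is what moves. In the product `C=[C:2]=[N:4][C:9](C)(C)[OH:7]`, O7 stands on C9, which now has four single bonds, and C2 is the middle atom of a cumulated chain that runs from the methylene carbon to N4.

The bookkeeping can be read directly from these two drawings. C9-O7 forms, and C2-O7 breaks. C9-N4 drops to a single bond, while C2-N4 rises to a double bond. The four atoms C2, N4, C9 and O7 are the only ones whose bonding changes, and at the saddle point they form a ring of four atoms, with the hydroxyl group passing from one carbon to the other across N4.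

The saddle point and the two minima that flank it were optimised at B3LYP-D3(BJ)/def2-SVP; each further level enters as a single point on those structures. Three questions are open. How high is the barrier for such a hydroxyl shift at the level of the geometries? What do the other two levels give for it? How does the product minimum stand against the reactant minimum at each of the three?

A convention comes before any value: energies are given in electronic energy at B3LYP-D3(BJ)/def2-SVP in the gas phase, unless something else is named, and a barrier is counted from the minimum at the reactant end of the path. As for the height of the step, keeping the structures of the saddle point and of the minima on both sides as B3LYP-D3(BJ)/def2-SVP gave them, the barrier in electronic energy above the minimum at the reactant end of the path in the gas phase is 59.3 kcal/mol at B3LYP-D3(BJ)/def2-SVP, 59.5 kcal/mol at M06-2X/def2-TZVP and 56.3 kcal/mol at ωB97M-V/def2-TZVP.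

The reaction energies are taken in the same order of levels. For the pair of minima the calculation finds a reaction energy of 8.7 kcal/mol in electronic energy between the minima at the two ends of the path at B3LYP-D3(BJ)/def2-SVP in the gas phase. The single points on the same pair yield a reaction energy of 5.9 kcal/mol in electronic energy between the minima at the two ends of the path at M06-2X/def2-TZVP//B3LYP-D3(BJ)/def2-SVP in the gas phase. The third level returns a reaction energy of 6.3 kcal/mol in electronic energy between the minima at the two ends of the path at ωB97M-V/def2-TZVP//B3LYP-D3(BJ)/def2-SVP in the gas phase.

What remains are the differences in the barrier, each referred to the level of the geometries. Set against B3LYP-D3(BJ)/def2-SVP, M06-2X/def2-TZVP//B3LYP-D3(BJ)/def2-SVP moves the barrier, counted from the minimum at the reactant end of the path, by 0.1 kcal/mol, which counts as about the same, both in electronic energy in the gas phase. Set against B3LYP-D3(BJ)/def2-SVP, ωB97M-V/def2-TZVP//B3LYP-D3(BJ)/def2-SVP lowers the barrier, counted from the minimum at the reactant end of the path, by 3.1 kcal/mol, both in electronic energy in the gas phase.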